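A: Start with the drawing: `O=[N+]([O-])c1ccc(-c2ccc(-[c:3]3[o:2][c:9](=O)[s:1][n:4]3)o2)cc1>>O=[C:9]=[O:2].O=[N+]([O-])c1ccc(-c2ccc([C:3]#[N+:4][S-:1])o2)cc1`. The five-membered ring holds S1, O2, N4, C3 and C9. C3 carries a furan ring, and that furan ring bears a nitrophenyl group. C9 carries an exocyclic carbonyl oxygen and lies between O2 and S1. N4 stands between C3 and S1.

B: Which bonds have to go?

A: C3-O2 breaks and S1-C9 breaks. C9 departs with O2 and its carbonyl oxygen as carbon dioxide, and C3, N4 and S1 stay on the furan ring as a chain.

A: The step drawn here, read from left to right, is a loss of carbon dioxide from a 1,3,4-oxathiazol-2-one to a nitrile sulfide.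

B: What would one expect from the structures alone?

A: The forecaster reasoned that breaking the ring would cost a good deal of energy. It expected carbon dioxide and the new carbon-nitrogen triple bond to pay part of that back. It thought the nitrile sulfide a high-energy dipole with a weak nitrogen-sulfur bond, and it concluded that the products would not repay the breaking in full. The forecaster judged that the long conjugated arm should ease both the barrier and the reaction energy a little. It expected a step uphill in electronic energy, with a barrier that would need strong heating.

B: How high does the calculation go?

A: What follows is electronic energy at ωB97M-V/def2-TZVP on geometries from B3LYP-D3(BJ)/def2-SVP in the gas phase wherever nothing else is named, with each barrier counted from the reactant at its lowest located minimum. The saddle point stands at a barrier of 44.3 kcal/mol in electronic energy above the reactant at its lowest located minimum at ωB97M-V/def2-TZVP//B3LYP-D3(BJ)/def2-SVP in the gas phase. The blind forecast of 33.0 kcal/mol for the barrier in electronic energy above the reactant at its lowest located minimum at ωB97M-V/def2-TZVP//B3LYP-D3(BJ)/def2-SVP in the gas phase was 11.3 kcal/mol too low.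

B: That is the bare electronic energy. What comes next to it?

A: Zero-point energy gives a barrier of 42.2 kcal/mol in electronic energy with zero-point energy above the reactant at its lowest located minimum at ωB97M-V/def2-TZVP//B3LYP-D3(BJ)/def2-SVP in the gas phase. Enthalpy gives a barrier of 42.8 kcal/mol in enthalpy above the reactant at its lowest located minimum at ωB97M-V/def2-TZVP//B3LYP-D3(BJ)/def2-SVP in the gas phase.

B: The free energy of activation is the gap in free energy between the saddle point and the reactant. Which value stands there?

A: The step has a barrier of 40.6 kcal/mol in free energy (harmonic, 1 atm) above the reactant at its lowest located minimum at ωB97M-V/def2-TZVP//B3LYP-D3(BJ)/def2-SVP in the gas phase.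

B: And the standard state?

A: That variant has a barrier of 40.6 kcal/mol in free energy (harmonic, 1 M) above the reactant at its lowest located minimum at ωB97M-V/def2-TZVP//B3LYP-D3(BJ)/def2-SVP in the gas phase.

B: The low modes?

A: Their treatment yields a barrier of 41.2 kcal/mol in free energy (low modes after Grimme, 1 atm) above the reactant at its lowest located minimum at ωB97M-V/def2-TZVP//B3LYP-D3(BJ)/def2-SVP in the gas phase. The final variant yields a barrier of 41.2 kcal/mol in free energy (low modes after Grimme, 1 M) above the reactant at its lowest located minimum at ωB97M-V/def2-TZVP//B3LYP-D3(BJ)/def2-SVP in the gas phase.

B: From where else can the count start?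

A: The other end of the argument is the path itself, with a barrier of 44.3 kcal/mol in electronic energy above the minimum at the reactant end of the path at ωB97M-V/def2-TZVP//B3LYP-D3(BJ)/def2-SVP in the gas phase.

B: And where does the step lead?

A: The path closes with a reaction energy of 18.3 kcal/mol in electronic energy between the minima at the two ends of the path at ωB97M-V/def2-TZVP//B3LYP-D3(BJ)/def2-SVP in the gas phase. The same two minima show a reaction energy of 7.7 kcal/mol in electronic energy between the minima at the two ends of the path at B3LYP-D3(BJ)/def2-SVP in the gas phase. The two sides show a reaction energy of 22.4 kcal/mol in electronic energy between the separate, relaxed molecules of the two sides at ωB97M-V/def2-TZVP//B3LYP-D3(BJ)/def2-SVP in the gas phase. The blind forecast of 9.0 kcal/mol for the reaction energy in electronic energy between the separate, relaxed molecules of the two sides at ωB97M-V/def2-TZVP//B3LYP-D3(BJ)/def2-SVP in the gas phase was 13.4 kcal/mol too low.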